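Look at the two molecules on the board, `COC(=O)[C:6](C)=[N+:8]=[N-:9]` and `COC(=O)OC[C:5]#[CH:3]`. What sits on the atoms that will react? In the diazo compound, C6 carries two groups, a methyl group and an ester group. It is bonded to N8, and N8 is bonded to the terminal N9, which carries no group. In the alkyne, C3 is the end of the triple bond and carries a hydrogen, while C5 carries the methylene group that leads through oxygen to the carbonate. Each molecule thus offers one end with a carbon substituent and one end without.

What can happen when they meet? Each end of the diazo unit bonds to one end of the triple bond, and a ring of five atoms closes. There are two ways to do that. On the substituted carbon at carbon path, `COC(=O)[C:6](C)=[N+:8]=[N-:9].COC(=O)OC[C:5]#[CH:3]>>COC(=O)OC[C:5]1=[CH:3][N:9]=[N:8][C@@:6]1(C)C(=O)OC`, C6-C5 forms and N9-C3 forms, giving `COC(=O)OCC1=CN=N[C@@]1(C)C(=O)OC`. On the substituted carbon at nitrogen path, `COC(=O)[C:6](C)=[N+:8]=[N-:9].COC(=O)OC[C:5]#[CH:3]>>COC(=O)OC[C:5]1=[CH:3][C@@:6](C)(C(=O)OC)[N:8]=[N:9]1`, C6-C3 forms and N9-C5 forms, giving `COC(=O)OC[C:5]1=[CH:3][C@@:6](C)(C(=O)OC)[N:8]=[N:9]1`. On either path C6-N8 drops to a single bond, C3-C5 drops from a triple to a double bond, and C6 ends as a ring atom that holds its methyl and ester groups. You can see the difference in the drawn rings: the carbonate-bearing methylene on C5 ends up beside C6 in one product and beside N9 in the other.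

What would you forecast from the drawings alone? The forecaster reasoned that the substituted carbon at carbon path would press the methyl and ester groups on C6 against the methylene on C5. It argued that the large end of the dipole would meet the smaller-coefficient end of the alkyne there. It thought that C6 would find an open partner in C3 on the other path. It reasoned that the orbital coefficients would match better there, and that C5 would have the slim N9 beside its methylene. The forecaster expected that the substituted carbon at nitrogen path would have the lower barrier.

One convention for all that comes next: unless the sentence names something else, read every energy as electronic energy at ωB97M-V/def2-TZVP on geometries from B3LYP-D3(BJ)/def2-SVP in the gas phase and every barrier as measured from the separated molecules. The blind forecast that the substituted carbon at nitrogen path would have the lower barrier does not hold: the barrier in electronic energy above the separated molecules at ωB97M-V/def2-TZVP//B3LYP-D3(BJ)/def2-SVP in the gas phase on the substituted carbon at carbon path, 14.6 kcal/mol, and that on the substituted carbon at nitrogen path, 15.5 kcal/mol, are about the same.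

Now walk up to each saddle point. At both transition states the reacting atoms form a ring of five atoms, and both are s-trans: the non-reacting carbonyl group on C6 has its oxygen on the side of its bond to C6 away from the double bond C6-N8. How far apart are the atoms that are about to bond? The optimised structure has lengths of 2.29 Å for C6-C5 and 2.18 Å for N9-C3 at the transition state of the substituted carbon at carbon path. Its rival has lengths of 2.20 Å for C6-C3 and 2.27 Å for N9-C5 at the transition state of the substituted carbon at nitrogen path.

One more term: by bond order is meant the Wiberg bond order in the IAO basis, at B3LYP-D3(BJ)/def2-SVP. With that in hand, how far have the new bonds come? C6-C5 has covered 28% of the way to its product bond order at the transition state of the substituted carbon at carbon path, and N9-C3 has covered 28% of the way to its product bond order. Compare the two bonds of this path: at the transition state of the substituted carbon at carbon path, N9-C3 and C6-C5 are about equally far along. Now the rival path: C6-C3 has covered 31% of the way to its product bond order at the transition state of the substituted carbon at nitrogen path, and N9-C5 has covered 25% of the way to its product bond order. And where on the reaction coordinate do these saddle points stand? The transition state is early in both paths.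

Set the two barriers side by side. The barrier in electronic energy above the separated molecules at ωB97M-V/def2-TZVP//B3LYP-D3(BJ)/def2-SVP in the gas phase of the substituted carbon at nitrogen path and that of the substituted carbon at carbon path lie 0.9 kcal/mol apart, which counts as about the same. What verdict can you give on the pair? The substituted carbon at carbon path and the substituted carbon at nitrogen path lie too close to name a winner.

Now the two products, compared with the starting molecules. The reaction energy in electronic energy between the separate, relaxed molecules of the two sides at ωB97M-V/def2-TZVP//B3LYP-D3(BJ)/def2-SVP in the gas phase on the substituted carbon at nitrogen path, -51.7 kcal/mol, is higher than that on the substituted carbon at carbon path, -53.6 kcal/mol.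

Take one last look at the two saddle points, this time with energies from the method that supplied their geometries. The barrier in electronic energy above the separated molecules at B3LYP-D3(BJ)/def2-SVP in the gas phase on the substituted carbon at nitrogen path, 11.1 kcal/mol, is higher than that on the substituted carbon at carbon path, 9.3 kcal/mol.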